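`N#CC[C:5](CC#N)=[S+:9][O-:7].CC[C:8]#[C:2]C`

The ring of atoms in which the bonds change has five members at the saddle point, C5, S9, O7, C8 and C2, in the step `N#CC[C:5](CC#N)=[S+:9][O-:7].CC[C:8]#[C:2]C>>CC[C:8]1=[C:2](C)[C:5](CC#N)(CC#N)[S:9][O:7]1`. The step drawn here, read from left to right, is a 1,3-dipolar cycloaddition of a sulfine (a thiocarbonyl oxide) to an alkyne.

The sulfine supplies the chain C5, S9, O7. In it, C5 is joined to S9 by a double bond, and S9 is joined to O7 by a single bond. S9 carries a formal positive charge and O7 a formal negative charge. The alkyne supplies C2 and C8, joined by a triple bond. The two ends of this triple bond differ: C2 bears a methyl group, and C8 bears an ethyl group.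

Two bonds form between the partners. C5-C2 forms between the carbon of the sulfine and the methyl-bearing alkyne carbon. O7-C8 forms between the oxygen of the sulfine and the ethyl-bearing alkyne carbon. Within the sulfine, C5-S9 drops to a single bond. Within the alkyne, C2-C8 goes from the triple bond of the reactant to the double bond of the product. S9-O7 is drawn as a single bond on both sides of the reaction, and the formal charges on S9 and O7 are gone from the product as drawn.

The reacting carbon C5 bears two identical cyanomethyl groups, each a methylene group carrying a cyano group, and it has no hydrogen. Its neighbours are these two methylene carbons and S9 in the sulfine. In the product, C2 joins them, which gives C5 four carbon and sulfur neighbours and no double bond. The cyano groups stand one carbon away from C5 and take no part in the bond changes.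

In the product, the closed ring runs from C5 through S9, O7, C8 and C2 back to C5. S9 lies between C5 and O7, and O7 lies between S9 and C8. The ring double bond C2-C8 keeps the methyl group on C2 and the ethyl group on C8, so C8 bears the ring oxygen and C2 is attached to C5.

Counted from the complex of the two partners, the energies are electronic, at B3LYP-D3(BJ)/def2-SVP in the gas phase; how far a bond has come is measured by the share made of its change in Wiberg bond order from end to end of the path. The barrier comes to 20.5 kcal/mol, the reaction energy to -54.3 kcal/mol. The saddle point has C5-C2 at 2.24 Å (bond order 0.34) and O7-C8 at 2.23 Å (bond order 0.26). The 405 steps of its class, computed alike, have a median of 30% for how far the two forming bonds have come at the saddle point, and eight of ten lie between 28% and 31%; here it is 30% on the mean: this step lies at that median. Halved at the median of their reaction energies, -57.5 kcal/mol, these steps show a median of 29% at the saddle points of the more downhill half and of 30% in the other half: in this class the two halves do not part clearly; this step is of the less downhill half. Three classes computed alike, in the order of their median reaction energies, each with that median and with the median of how far the bonds have come at its saddle points: this step's class, 405 steps: -57.5 kcal/mol, 30%; a [3,3]-sigmatropic rearrangement of an allylic cyanate or thiocyanate to an isocyanate or isothiocyanate, 162 steps: -29.8 kcal/mol, 38%; a loss of dinitrogen from a 2,5-disubstituted tetrazole to a nitrile imine, 74 steps: +20.4 kcal/mol, 68%. The def2-SVP basis is too small for the bonds of oxidised sulfur. With the geometries unchanged, a better level, ωB97M-V/def2-TZVP, gives this step a barrier of 28.1 kcal/mol and a reaction energy of -46.8 kcal/mol. At ωB97M-V/def2-TZVP the median reaction energy for this step's class would be about -50 kcal/mol in place of -57.5 kcal/mol.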